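I start with the two molecules as drawn. One is `C[C:4](=[O:6])O`. Its carbon C4 carries a methyl group, a hydroxyl group and the doubly bonded oxygen O6. The other is `C=[C:8]=[CH:9][NH2:5]`. Its central carbon C8 sits between a terminal methylene end and C9. C9 holds the nitrogen N5, and N5 holds the hydrogen H5.

Now the product, `[H]/[N:5]=[CH:9]/[C:8](=C)[C:4](C)(O)[OH:6]`. I compare the connections one by one. C4-C8 forms. O6-H5 forms. N5-H5 breaks. C4-O6 drops to a single bond, C9-C8 drops to a single bond, and N5-C9 rises to a double bond. The terminal methylene stays doubly bonded to C8. C4 ends up with a methyl group, two hydroxyl groups and C8.

I count the reacting atoms: C4, O6, H5, N5, C9, C8. At the saddle point they form a ring of six atoms. Good. The step is clear to me.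

What does the climb cost? I need a convention: what follows is electronic energy at B3LYP-D3(BJ)/def2-SVP in the gas phase wherever nothing else is named, with each barrier counted from the separated molecules. At the level of the geometries themselves the calculation gives a barrier of 17.1 kcal/mol in electronic energy above the separated molecules at B3LYP-D3(BJ)/def2-SVP in the gas phase.

How much does this number move when only the level changes? I take the same functional without its correction term. The calculation gives a barrier of 23.4 kcal/mol in electronic energy above the separated molecules at B3LYP/def2-SVP//B3LYP-D3(BJ)/def2-SVP in the gas phase. Against the starting value, going from B3LYP-D3(BJ)/def2-SVP to B3LYP/def2-SVP//B3LYP-D3(BJ)/def2-SVP, in electronic energy in the gas phase, raises the barrier, counted from the separated molecules, by 6.3 kcal/mol.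

On to another functional and another basis set. Here the calculation gives a barrier of 23.1 kcal/mol in electronic energy above the separated molecules at M06-2X/def2-TZVP//B3LYP-D3(BJ)/def2-SVP in the gas phase. Again I set it beside the starting value: going from B3LYP-D3(BJ)/def2-SVP to M06-2X/def2-TZVP//B3LYP-D3(BJ)/def2-SVP, in electronic energy in the gas phase, raises the barrier, counted from the separated molecules, by 6.0 kcal/mol.

One functional remains, with that same basis set. The calculation gives a barrier of 22.9 kcal/mol in electronic energy above the separated molecules at ωB97M-V/def2-TZVP//B3LYP-D3(BJ)/def2-SVP in the gas phase. As for its distance from the starting value, going from B3LYP-D3(BJ)/def2-SVP to ωB97M-V/def2-TZVP//B3LYP-D3(BJ)/def2-SVP, in electronic energy in the gas phase, raises the barrier, counted from the separated molecules, by 5.8 kcal/mol.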